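What the forecaster could see were the drawn structures and the bonds that change; what it could not see was any number of the calculation. The step as drawn is `C/[N:7]=[C:4](\c1ccc(-c2c(F)c(F)c(F)c(F)c2F)cc1)[N:5]=[N+:8]=[N-:6]>>C[n:7]1[c:4](-c2ccc(-c3c(F)c(F)c(F)c(F)c3F)cc2)[n:5][n:8][n:6]1`.

The step drawn here, read from left to right, is an azide-tetrazole ring closure.

What do the structures say? N7 carries the methyl group and stands double-bonded to C4. C4 also bears an aryl ring, and that ring carries a pentafluorophenyl group. C4 is bonded as well to N5, the start of the azide chain N5, N8, N6. The one bond that forms is N7-N6, and no bond breaks. The product holds a five-membered ring of one carbon and four nitrogen atoms.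

What would this closure cost? The forecaster pictured the lone pair on N7 attacking N6 with the azide chain bending. It reasoned that the price would lie in bending the linear azide unit and in losing some conjugation. The forecaster expected the count from the lowest minimum to include some conformational preparation. It judged that the aryl substituent would make N7 a weaker nucleophile and the azide terminus more electrophilic, so that its effect on the barrier should be small. The forecaster guessed one figure for the barrier from closures of this kind.

What would the top of the path look like? The forecaster guessed one figure for the N7-N6 distance at the transition state. It expected the azide to be clearly bent there. The transition state should be central, at neither extreme between open chain and ring.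

Does the calculation find one saddle point on the way? The optimised structure has a single imaginary frequency of 283i cm-1. The path has a single stage.

How high is the climb? For the energies, energies are given in electronic energy at ωB97M-V/def2-TZVP//B3LYP-D3(BJ)/def2-SVP in the gas phase, unless something else is named, and a barrier is counted from the reactant at its lowest located minimum. With the saddle point and the minima on both sides kept as optimised at B3LYP-D3(BJ)/def2-SVP, the barrier in electronic energy above the reactant at its lowest located minimum in the gas phase comes to 13.1 kcal/mol at B3LYP-D3(BJ)/def2-SVP, 14.7 kcal/mol at M06-2X/6-31G(d), 16.8 kcal/mol at M06-2X/def2-TZVP, 14.3 kcal/mol at ωB97X-D/def2-SVP and 13.9 kcal/mol at ωB97M-V/def2-TZVP. The blind forecast of 20.0 kcal/mol for the barrier in electronic energy above the reactant at its lowest located minimum at ωB97M-V/def2-TZVP//B3LYP-D3(BJ)/def2-SVP in the gas phase came out 6.1 kcal/mol too high.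

Does a surrounding continuum shift that height? Going from the gas phase to the SMD (solvation model based on density) continuum model of acetonitrile at B3LYP-D3(BJ)/def2-SVP, in electronic energy, lowers the barrier, counted from the reactant at its lowest located minimum, by 1.3 kcal/mol. Next to it, going from the gas phase to the SMD (solvation model based on density) continuum model of toluene at B3LYP-D3(BJ)/def2-SVP, in electronic energy, moves the barrier, counted from the reactant at its lowest located minimum, by 1.0 kcal/mol, which counts as about the same.

And the two ends of the step? The closure comes with a reaction energy in electronic energy between the separate, relaxed molecules of the two sides at ωB97M-V/def2-TZVP//B3LYP-D3(BJ)/def2-SVP in the gas phase that comes to -23.2 kcal/mol.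

How long is the new bond on the way to the ring? The computed path has an N7-N6 distance of 1.35 Å at the product end of the path and an N7-N6 distance of 2.19 Å at the transition state. The forecast of 1.98 Å for N7-N6 came out 0.21 Å too short.

What has happened to the electrons and the bonds at the top? Here by bond order is meant the Wiberg bond order in the IAO basis, by charge the IAO charge, at B3LYP-D3(BJ)/def2-SVP. N7 carries a charge of -0.32 e on N7 at the reactant end of the path and a charge of -0.25 e on N7 at the transition state. N6 carries a charge of -0.13 e on N6 at the reactant end of the path and a charge of -0.08 e on N6 at the transition state. The forming bond has a bond order of 0.32 for N7-N6, and N7-N6 has covered 23% of the way to its product bond order. The other three changing bonds show a bond order of 1.08 for C4-N5, a bond order of 1.74 for N7-C4 and a bond order of 2.21 for N8-N6. The blind forecast that the transition state would be central does not hold: this is an early transition state.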